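On seeing `C[c:2]1o[n:9](C)[c:6](=[O:1])[c:3]1C` beside `C[C:3](=[C:6]=[O:1])[C@:2]1(C)O[N:9]1C`, the forecaster thought of a ring contraction. The structures show what has to happen. In the reactant, N9 is a member of a five-membered ring, where it is joined to the ring oxygen, to its own methyl group and to C6, the carbon that bears O1. In the product, N9 sits with the same oxygen and with C2 in a three-membered ring, and C3, C6 and O1 stand outside that ring as a ketene side chain. N9-C2 forms and N9-C6 breaks. The atoms N9, C2, C3 and C6 are the four that make up the ring of the transition state.

The forecaster reasoned that the reactant is a comfortable heterocycle with some delocalization of the nitrogen lone pair. It thought that both new features of the product, the small ring with two heteroatoms and the cumulated ketene group, would be costly. The step should then cost much energy, and the forecaster concluded that the transition state would look like the product. The forecaster pictured the migration as a shift of nitrogen along the carbon framework on one side of it. Such a shift should be awkward in its orbital topology, and the forecaster expected a further cost on top of the energy of reaction. The methyl groups on C2, C3 and N9 were expected to change little about this. For the geometry, the forecaster inferred that the new bond to C2 would already be fairly short. The old bond to C6 was expected to be stretched past its amide-like length and to be the longer of the two.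

The geometry comes before the energy. At the start of the path the calculation gives N9-C6 measuring 1.40 Å at the reactant end of the path, and the new bond ends as N9-C2 measuring 1.43 Å at the product end of the path. Between these two lies the saddle point, which has a single imaginary frequency of 567i cm-1. There the calculation gives N9-C2 measuring 1.69 Å at the transition state. On this distance, the forecast of 1.90 Å for N9-C2 came out 0.21 Å too long. For the bond that is given up, the calculation gives N9-C6 measuring 1.64 Å. On this second distance, the forecast of 2.05 Å for N9-C6 came out 0.41 Å too long.

How far the two bonds have changed is read from their bond orders; the bond orders are of Wiberg's kind, in the IAO basis and the charges are IAO charges, at B3LYP-D3(BJ)/def2-SVP. The calculation finds N9-C2 with a bond order of 0.53 at the transition state and N9-C6 with a bond order of 0.69. Counted as progress, N9-C2 has covered 52% of the way to its product bond order, and N9-C6 has covered 39% of the way to its product bond order. For the pair, the two forming and breaking bonds have made 45% of their change in bond order on average. As for the course of the path, the path runs in one stage. On the position of the saddle point along the path: the blind forecast that the transition state would be late does not hold: the transition state is central.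

The energies remain. By convention, energies are given in electronic energy at ωB97M-V/def2-TZVP//B3LYP-D3(BJ)/def2-SVP in the gas phase, unless something else is named, and a barrier is counted from the minimum at the reactant end of the path. Between the heterocycle and the ketene the calculation gives a 48.0 kcal/mol reaction energy in electronic energy between the minima at the two ends of the path at ωB97M-V/def2-TZVP//B3LYP-D3(BJ)/def2-SVP in the gas phase. For the climb to the four-membered transition state the calculation gives a barrier of 81.8 kcal/mol in electronic energy above the minimum at the reactant end of the path at ωB97M-V/def2-TZVP//B3LYP-D3(BJ)/def2-SVP in the gas phase. On the height of this climb, the blind forecast of 52.0 kcal/mol for the barrier in electronic energy above the minimum at the reactant end of the path at ωB97M-V/def2-TZVP//B3LYP-D3(BJ)/def2-SVP in the gas phase came out 29.8 kcal/mol too low.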